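`Clc1ccccc1-[c:4]1[n:1][n:5][n:6](-c2ccccc2)[n:7]1`

Let us start with what is drawn on the board. We have a ring of five atoms, one carbon and four nitrogens. C4 carries a chlorophenyl group with its chlorine next to the point of attachment, and N6 carries a plain phenyl group. N1, N5 and N7 carry no substituent. C4 sits between N1 and N7, N6 sits between N5 and N7, and N1 and N5 are neighbours. The step we want to think about is `Clc1ccccc1-[c:4]1[n:1][n:5][n:6](-c2ccccc2)[n:7]1>>Clc1ccccc1[C:4]#[N+:7][N-:6]c1ccccc1.[N:1]#[N:5]`.

As drawn, from left to right, this step is a loss of dinitrogen from a 2,5-disubstituted tetrazole to a nitrile imine.

Two bonds break, C4-N1 and N6-N5. The atoms N1 and N5 leave as a molecule of dinitrogen. In the drawn product C4-N7 is a triple bond, with a positive formal charge on N7 and a negative one on N6.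

What should this cost? From these structures the forecaster reasoned that the ring must give up its delocalization before dinitrogen pays anything back. The forecaster expected that loss to set the climb. The forecaster thought the two aryl groups would ease it through conjugation with the developing charges. It reasoned that the products would trade the ring for a reactive dipole. It expected dinitrogen to offset only part of that trade. The step should therefore end uphill in electronic energy.

Now we need a number, and unless something else is named, an energy here is an electronic energy at ωB97M-V/def2-TZVP on geometries from B3LYP-D3(BJ)/def2-SVP in the gas phase, and a barrier is counted from the reactant at its lowest located minimum. The calculation has a barrier in electronic energy above the reactant at its lowest located minimum at ωB97M-V/def2-TZVP//B3LYP-D3(BJ)/def2-SVP in the gas phase that comes to 45.6 kcal/mol. As for the height of the climb, the blind forecast of 40.0 kcal/mol for the barrier in electronic energy above the reactant at its lowest located minimum at ωB97M-V/def2-TZVP//B3LYP-D3(BJ)/def2-SVP in the gas phase was 5.6 kcal/mol too low.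

Where else can we start counting? One molecule goes in, so there are no two partners to separate. The minimum at the reactant end of the path is our other starting point, with a barrier in electronic energy above the minimum at the reactant end of the path at ωB97M-V/def2-TZVP//B3LYP-D3(BJ)/def2-SVP in the gas phase that comes to 45.6 kcal/mol.

Now we hold the structures still and change the method. Keeping the structures of the saddle point and of the minima on both sides as B3LYP-D3(BJ)/def2-SVP gave them, the barrier in electronic energy above the reactant at its lowest located minimum in the gas phase is 36.3 kcal/mol at B3LYP-D3(BJ)/def2-SVP, 36.5 kcal/mol at B3LYP/6-31G(d), 42.8 kcal/mol at PBE0-D3(BJ)/def2-TZVP, 44.8 kcal/mol at ωB97X-D/6-311+G(d,p) and 45.6 kcal/mol at ωB97M-V/def2-TZVP. Let us put each method beside the level of the geometries. Going from B3LYP-D3(BJ)/def2-SVP to B3LYP/6-31G(d)//B3LYP-D3(BJ)/def2-SVP, in electronic energy in the gas phase, moves the barrier, counted from the reactant at its lowest located minimum, by 0.2 kcal/mol, which counts as about the same. Next on the board, going from B3LYP-D3(BJ)/def2-SVP to PBE0-D3(BJ)/def2-TZVP//B3LYP-D3(BJ)/def2-SVP, in electronic energy in the gas phase, raises the barrier, counted from the reactant at its lowest located minimum, by 6.5 kcal/mol. On the same footing, going from B3LYP-D3(BJ)/def2-SVP to ωB97X-D/6-311+G(d,p)//B3LYP-D3(BJ)/def2-SVP, in electronic energy in the gas phase, raises the barrier, counted from the reactant at its lowest located minimum, by 8.5 kcal/mol.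

Last we turn to the continuum media. For toluene, going from the gas phase to a conductor-like polarizable continuum model of toluene at B3LYP-D3(BJ)/def2-SVP, in electronic energy, moves the barrier, counted from the reactant at its lowest located minimum, by 0.9 kcal/mol, which counts as about the same. With the other toluene model, going from the gas phase to the SMD (solvation model based on density) continuum model of toluene at B3LYP-D3(BJ)/def2-SVP, in electronic energy, raises the barrier, counted from the reactant at its lowest located minimum, by 1.9 kcal/mol. Turning to acetonitrile, going from the gas phase to a conductor-like polarizable continuum model of acetonitrile at B3LYP-D3(BJ)/def2-SVP, in electronic energy, raises the barrier, counted from the reactant at its lowest located minimum, by 1.6 kcal/mol. And with the second acetonitrile model, going from the gas phase to the SMD (solvation model based on density) continuum model of acetonitrile at B3LYP-D3(BJ)/def2-SVP, in electronic energy, raises the barrier, counted from the reactant at its lowest located minimum, by 2.6 kcal/mol.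

So where does the step lead? The separated products stand at a reaction energy of 19.6 kcal/mol in electronic energy between the separate, relaxed molecules of the two sides at ωB97M-V/def2-TZVP//B3LYP-D3(BJ)/def2-SVP in the gas phase. The blind forecast of 20.0 kcal/mol for the reaction energy in electronic energy between the separate, relaxed molecules of the two sides at ωB97M-V/def2-TZVP//B3LYP-D3(BJ)/def2-SVP in the gas phase was 0.4 kcal/mol too high, which counts as a hit. The path itself ends on a reaction energy of 17.6 kcal/mol in electronic energy between the minima at the two ends of the path at ωB97M-V/def2-TZVP//B3LYP-D3(BJ)/def2-SVP in the gas phase. We also write down a reaction energy of 14.1 kcal/mol in electronic energy between the minima at the two ends of the path at B3LYP-D3(BJ)/def2-SVP in the gas phase.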